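`C1CC1/[CH:6]=[CH:2]/[CH:7]=[CH2:9].C[N:1]=[O:4]`

A cyclopropyl group sits on C6 and a methyl group sits on N1 in the reaction `C1CC1/[CH:6]=[CH:2]/[CH:7]=[CH2:9].C[N:1]=[O:4]>>C[N:1]1[C@@H:6](C2CC2)[CH:2]=[CH:7][CH2:9][O:4]1`. The step drawn here, read from left to right, is a hetero-Diels-Alder reaction of a diene with a heterodienophile. The diene is an open chain of four carbons in which the double bonds C6-C2 and C7-C9 are joined through the single bond C2-C7. Its two ends differ. C6 bears the three-membered ring and one hydrogen, and the double bond C6-C2 is drawn trans, while C9 is a methylene end with two hydrogens. The inner carbons, C2 and C7, each bear one hydrogen. The partner is nitrosomethane, whose reacting atoms N1 and O4 are joined by a double bond; N1 carries the methyl group, and O4 carries no other group. The two ends of the diene pair with the two ends of that double bond: C6 with N1, and C9 with O4. Two bonds form in this way, C6-N1 and C9-O4. Within the old diene, C2-C7 rises to a double bond, while C6-C2 and C7-C9 each drop to a single bond. N1-O4 drops to a single bond as well. The cyclopropyl and methyl groups stay as drawn, and the product holds every atom of both molecules. New in the product is a six-membered ring of four carbons, one nitrogen and one oxygen; C6 now bears the cyclopropyl group, one hydrogen and N1, and is drawn in one configuration, while the methylene carbon C9 now bears O4. Geometries from B3LYP-D3(BJ)/def2-SVP; on them electronic energies in the gas phase, barriers from the separated molecules. This step's barrier is 11.3 kcal/mol at B3LYP/def2-SVP and 4.1 kcal/mol at B3LYP-D3(BJ)/def2-SVP: it moves by -7.2 kcal/mol. Among the 638 steps of its class computed alike the median move is -7.2 kcal/mol; between -8.9 kcal/mol and -6.0 kcal/mol lie eight of ten: this step lies inside that span. Add the class's median to a barrier at B3LYP/def2-SVP: in eight of ten or more of these steps the sum lay within 1.7 kcal/mol of the barrier at B3LYP-D3(BJ)/def2-SVP; on a next step of the class allow for as much. For this step too the sum came within the allowance: 4.1 kcal/mol, 0.0 kcal/mol from its barrier at B3LYP-D3(BJ)/def2-SVP. B3LYP-D3(BJ)/def2-SVP puts this step's barrier too low: on the same geometries ωB97M-V/def2-TZVP gives 12.8 kcal/mol.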